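The bonds to make and break in `C[Si](C)(C)C[C@H:7](C)[C:6](=O)[CH:4]=[N+:1]=[N-:8]>>C[Si](C)(C)C[C@H:7](C)[CH:4]=[C:6]=O.[N:1]#[N:8]` are three: C7-C4 forms, C7-C6 breaks and C4-N1 breaks. The step drawn here, read from left to right, is a Wolff rearrangement. The left side holds one molecule, a diazo ketone. Its carbonyl carbon C6 carries the oxygen and is bonded to C7 and to C4. C4 bears one hydrogen and the diazo group, in which N1, bonded to C4, has the formal positive charge and the terminal N8 has the formal negative charge. C7 is a stereocentre; besides C6 it bears one hydrogen, a methyl group and a methylene group that links it to a silicon atom with three methyl groups. The right side holds two molecules. One is a ketene, in which C6 is bonded to the oxygen and to C4 alone. C6-C4 rises to a double bond. C7 passes from C6 to C4, which bears one hydrogen in the ketene. The other molecule is neutral dinitrogen, with N1 and N8 joined by a triple bond. The two levels differ in how the energy is computed, not in the structures: the geometries are those of B3LYP-D3(BJ)/def2-SVP; reaction energies are differences between the separate, relaxed molecules of the two sides; the energies are electronic, in the gas phase. The reaction energy of this step is -24.7 kcal/mol at B3LYP/def2-SVP, -20.8 kcal/mol at B3LYP-D3(BJ)/def2-SVP; that is a shift of +3.9 kcal/mol. Among the 110 steps counted for this class, the same change of level shifts the reaction energy by +3.0 kcal/mol in the median, by +2.1 kcal/mol to +3.8 kcal/mol in eight of ten; among those counted, this step lies over that span. Given a further step of the class, add 3.0 kcal/mol to the value at B3LYP/def2-SVP, and the result estimates that step's reaction energy at B3LYP-D3(BJ)/def2-SVP; 0.9 kcal/mol is the margin, as far as that span reaches from the median; it is the shift's spread that the margin measures: how near either level comes to the true value is another matter. For this step the rule yields -24.7 kcal/mol plus 3.0 kcal/mol, that is -21.7 kcal/mol; at B3LYP-D3(BJ)/def2-SVP the calculation gives -20.8 kcal/mol, 0.9 kcal/mol away, inside the margin; a step beyond the span's end nearer the median can still lie inside the margin, which is the span's longer side. B3LYP-D3(BJ)/def2-SVP puts this step's reaction energy too high: on the same geometries ωB97M-V/def2-TZVP gives -32.3 kcal/mol.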